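Let us put the step on the board: `O=[C:4]([CH:1]=[N+:6]=[N-:3])[CH2:5]CC(F)(F)F>>[N:3]#[N:6].O=[C:4]=[CH:1][CH2:5]CC(F)(F)F`.

One new bond has to be made, C5-C1, and two bonds have to break, C5-C4 and C1-N6. C5 is the methylene carbon that carries the chain with the trifluoromethyl group, and it is bonded to the carbonyl carbon C4 on the left and to C1 on the right. C4-C1, drawn single on the left, rises to a double bond. N6-N3, drawn double on the left, stands triple on the right, and those two atoms leave as a molecule of nitrogen.

As drawn, from left to right, this step is a Wolff rearrangement.

The saddle point and the minima on both sides are optimised at B3LYP-D3(BJ)/def2-SVP in the gas phase. Every other level that we name is a single point on those structures. So what do we want to ask? How high does each level put this saddle point above the reactant? What does each level say about the energy between the two sides? And how far does each barrier lie from the barrier at the level of the optimisation?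

Before we write an energy down, a convention: unless something else is named, an energy here is an electronic energy at B3LYP-D3(BJ)/def2-SVP in the gas phase, and a barrier is counted from the reactant at its lowest located minimum.

Now the barrier, level by level. In the calculation, the barrier in electronic energy above the reactant at its lowest located minimum in the gas phase, always with the saddle point and the minima on both sides as optimised at B3LYP-D3(BJ)/def2-SVP, comes to 44.9 kcal/mol at B3LYP-D3(BJ)/def2-SVP, 41.9 kcal/mol at B3LYP/6-31G(d), 44.9 kcal/mol at B3LYP/def2-SVP, 39.0 kcal/mol at M06-2X/def2-TZVP, 50.0 kcal/mol at PBE0-D3(BJ)/def2-SVP and 39.3 kcal/mol at ωB97X-D/6-311+G(d,p).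

Next, the two products set against the reactant. Here the calculation returns a reaction energy in electronic energy between the separate, relaxed molecules of the two sides at B3LYP-D3(BJ)/def2-SVP in the gas phase that comes to -20.7 kcal/mol. Beside it we write a reaction energy in electronic energy between the separate, relaxed molecules of the two sides at B3LYP/6-31G(d)//B3LYP-D3(BJ)/def2-SVP in the gas phase that comes to -24.9 kcal/mol. The next entry is a reaction energy in electronic energy between the separate, relaxed molecules of the two sides at B3LYP/def2-SVP//B3LYP-D3(BJ)/def2-SVP in the gas phase that comes to -23.5 kcal/mol. Under that we put a reaction energy in electronic energy between the separate, relaxed molecules of the two sides at M06-2X/def2-TZVP//B3LYP-D3(BJ)/def2-SVP in the gas phase that comes to -30.2 kcal/mol. Then comes a reaction energy in electronic energy between the separate, relaxed molecules of the two sides at PBE0-D3(BJ)/def2-SVP//B3LYP-D3(BJ)/def2-SVP in the gas phase that comes to -17.3 kcal/mol. The row closes with a reaction energy in electronic energy between the separate, relaxed molecules of the two sides at ωB97X-D/6-311+G(d,p)//B3LYP-D3(BJ)/def2-SVP in the gas phase that comes to -28.3 kcal/mol.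

Back to the saddle point, and to the distance between each barrier and the barrier at the level of the optimisation, taking the levels in the same order as before. We start at the top of the row: going from B3LYP-D3(BJ)/def2-SVP to B3LYP/6-31G(d)//B3LYP-D3(BJ)/def2-SVP, in electronic energy in the gas phase, lowers the barrier, counted from the reactant at its lowest located minimum, by 3.0 kcal/mol. Moving one entry along, going from B3LYP-D3(BJ)/def2-SVP to B3LYP/def2-SVP//B3LYP-D3(BJ)/def2-SVP, in electronic energy in the gas phase, moves the barrier, counted from the reactant at its lowest located minimum, by 0.1 kcal/mol, which counts as about the same. At the next entry, going from B3LYP-D3(BJ)/def2-SVP to M06-2X/def2-TZVP//B3LYP-D3(BJ)/def2-SVP, in electronic energy in the gas phase, lowers the barrier, counted from the reactant at its lowest located minimum, by 6.0 kcal/mol. One entry further, going from B3LYP-D3(BJ)/def2-SVP to PBE0-D3(BJ)/def2-SVP//B3LYP-D3(BJ)/def2-SVP, in electronic energy in the gas phase, raises the barrier, counted from the reactant at its lowest located minimum, by 5.0 kcal/mol. And at the end of the row, going from B3LYP-D3(BJ)/def2-SVP to ωB97X-D/6-311+G(d,p)//B3LYP-D3(BJ)/def2-SVP, in electronic energy in the gas phase, lowers the barrier, counted from the reactant at its lowest located minimum, by 5.6 kcal/mol.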